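The pentafluorophenyl member: `C[C:7](=[O:1])[CH:8]=[C:9]=[O:4].C[C:3](c1c(F)c(F)c(F)c(F)c1F)=[O:2]>>C[C:7]1=[CH:8][C:9](=[O:4])[O:2][C@@:3](C)(c2c(F)c(F)c(F)c(F)c2F)[O:1]1`. The 3-(trifluoromethyl)phenyl member: `C[C:7](=[O:1])[CH:8]=[C:9]=[O:4].C[C:3](c1cccc(C(F)(F)F)c1)=[O:2]>>C[C:7]1=[CH:8][C:9](=[O:4])[O:2][C@:3](C)(c2cccc(C(F)(F)F)c2)[O:1]1`.

Taken from left to right as drawn, each of the two reactions is a [4+2] cycloaddition of an alpha-oxoketene with a carbonyl compound to a 1,3-dioxin-4-one.

The single change between the two is the aryl ring on C3: it bears five fluorines in the pentafluorophenyl member and one trifluoromethyl group, meta to C3, in the 3-(trifluoromethyl)phenyl member. The left-hand side of each reaction holds two molecules. One is common to both members: the alpha-oxoketene, in which C7 carries a methyl group and a double bond to O1, and C8 is double-bonded to the ketene carbon C9, which carries O4. The other is an aryl methyl ketone, with C3 double-bonded to O2. The right-hand side holds one molecule, the ring compound named above. The atoms of that ring, in sequence, are C3, O1, C7, C8, C9 and O2. Two bonds are new on the right-hand side: O1-C3 and C9-O2. No link between two atoms is gone. C3-O2 drops to a single bond, O1-C7 drops to a single bond and C8-C9 drops to a single bond, while C7-C8 rises to a double bond. The aryl ring stands directly on C3 on each side: on the carbonyl carbon of the ketone on the left, and on the ring carbon between O1 and O2 on the right. The fluorines and the trifluoromethyl group that tell the members apart stand further off, on that aryl ring.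

One definition serves both members: right-hand side less left-hand side, taken between the separate, relaxed molecules of the two sides; which member has the lower, that is the more negative, reaction energy is said only for differences above 1.0 kcal/mol; the reaction energies compared come from the single level B3LYP-D3(BJ)/def2-SVP, for the gas phase; reactants and products keep the structures optimised at B3LYP-D3(BJ)/def2-SVP, where their harmonic frequencies are computed as well; the conditions behind a free energy are an ideal gas at 1 atm for each molecule, and 298.15 K; both reactions join two molecules into one; the entropy lost with the free motion of two molecules enters only the free energy, with a plus sign. For the reaction energy in electronic energy the calculation returns -29.3 kcal/mol for the pentafluorophenyl member and -29.4 kcal/mol for the 3-(trifluoromethyl)phenyl member: a difference of 0.1 kcal/mol, too close to call. Taken in free energy, the reaction energy is -9.3 kcal/mol in the pentafluorophenyl member's case and -11.2 kcal/mol in the 3-(trifluoromethyl)phenyl member's; the 3-(trifluoromethyl)phenyl member's reaction energy is the lower of the two, by 1.9 kcal/mol. The difference, the 3-(trifluoromethyl)phenyl member's reaction energy less the pentafluorophenyl member's, is what a formal exchange would cost or give: the 3-(trifluoromethyl)phenyl member's reaction forwards together with the pentafluorophenyl member's backwards. The shifts from electronic energy to free energy are +20.0 kcal/mol (the pentafluorophenyl member) and +18.2 kcal/mol (the 3-(trifluoromethyl)phenyl member); the difference was -0.1 kcal/mol and becomes -1.9 kcal/mol: a change of 1.8 kcal/mol. For this class the count runs over 824 pairs, which draw on 468 reactions: the median sizes are 19.7 kcal/mol for the shift of a reaction energy and 0.4 kcal/mol for the change of a difference; in eight pairs out of ten the change stays at 0.8 kcal/mol or less; a lower member is named in electronic energy in 551 pairs; in free energy that member stays lower in 498, gives way in 3, and the call is too close in 50; this pair is one of the pairs counted for the class. Looking ahead to the next pair of this class, the difference in electronic energy is kept as the estimate in free energy, with 0.8 kcal/mol either way covering eight cases out of ten; of the 551 ranked pairs the ranking survives in 498; a difference changes by 0.4 kcal/mol in the median, a reaction energy on its own shifts by 19.7 kcal/mol: at least twice as much; the 0.8 kcal/mol reflects how the differences scatter, not how accurate the harmonic treatment is. Held against that rule, this pair's difference changes by 1.8 kcal/mol, outside the rule's 0.8 kcal/mol; and a ranking is possible in free energy (the 3-(trifluoromethyl)phenyl member lower) but not in electronic energy.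

How often such an estimate holds was counted on some computed cases of the class; for further cases it may hold less often.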